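`[CH:6]#[N+:2][O-:7].CC[C:5]#[C:1]C>>CC[c:5]1[o:7][n:2][cH:6][c:1]1C`

`C1CC1[C:6]#[N+:2][O-:7].CC[C:5]#[C:1]C>>CC[c:5]1[o:7][n:2][c:6](C2CC2)[c:1]1C`

The two reactions drawn here belong to one class: read from left to right, each is a 1,3-dipolar cycloaddition of a nitrile oxide to an alkyne.

The single change between the two structures: the hydrogen on C6 in the hydrogen member is a cyclopropyl group in the cyclopropyl member. That group is bonded through one of its ring carbons straight to C6, and C6 is itself a reacting atom, one that gains a bond. Everything else is the same. In each member the nitrile oxide is a chain of three atoms: C6 triple-bonded to N2, N2 with the formal positive charge and bonded to O7, O7 with the formal negative charge. The other molecule, in both members, is one internal alkyne, with C1 triple-bonded to C5, a methyl group on C1 and an ethyl group on C5. Two bonds form, C6-C1 and O7-C5, and no bond breaks as drawn. C6-N2 and C1-C5, triple in the reactants, are ring bonds in the product. The new ring runs through C5, O7, N2, C6 and C1, five atoms. Each product is an isoxazole, and C6 keeps its hydrogen or its cyclopropyl group there.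

Both members' barriers are counted from the separated molecules; both kinds of energy rest on the geometries computed at B3LYP-D3(BJ)/def2-SVP, and the harmonic frequencies are computed there too; the level B3LYP-D3(BJ)/def2-SVP and the gas phase apply to every barrier here; gaps of 1.0 kcal/mol or less are left uncalled; to get the zero-point-corrected energy, the harmonic vibrations' zero-point energy is added to the electronic energy.

For the hydrogen member the barrier in electronic energy is 13.6 kcal/mol, for the cyclopropyl member it is 12.1 kcal/mol; the cyclopropyl member's is the lower by 1.5 kcal/mol.

In the zero-point-corrected energy the calculation gives 14.9 kcal/mol for the hydrogen member and 13.0 kcal/mol for the cyclopropyl member, a gap of 1.9 kcal/mol with the cyclopropyl member as the lower.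

With the change of the kind of energy the hydrogen member's barrier moves by +1.3 kcal/mol and the cyclopropyl member's by +0.9 kcal/mol; the cyclopropyl member's barrier less the hydrogen member's makes a gap of -1.5 kcal/mol before the change and of -1.9 kcal/mol after, a move of 0.4 kcal/mol.

With 182 pairs of 139 reactions of this class counted, a gap moves by 0.1 kcal/mol in the median where a barrier moves by 0.6 kcal/mol (sizes alone), and by 0.3 kcal/mol or less in eight pairs of ten; 99 of the pairs have a gap that is called in electronic energy: in the zero-point-corrected energy the order is kept in 97 of these, turned round in none and too close to call in 2; this pair is one of those counted.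

As for a further pair of this class, take the gap in electronic energy as the estimate of the gap in the zero-point-corrected energy, usually to within 0.3 kcal/mol; a single barrier is another matter: its median move, 0.6 kcal/mol, is at least twice the gap's, 0.1 kcal/mol; these numbers leave aside how near the harmonic treatment comes to the truth.

This pair's own move of the gap, 0.4 kcal/mol, lies beyond the 0.3 kcal/mol that covers eight cases of ten; the pair's order holds: the cyclopropyl member has the lower barrier in electronic energy and in the zero-point-corrected energy.

How often such an estimate holds was counted on some computed cases of the class; for further cases it may hold less often.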